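As drawn, the shared partner `[CH2-:10]/[N+:2](C)=[CH:6]\[C:7](C)=[O:5]` is an azomethine ylide with a methyl group on N2, an acetyl group on C6 and a methylene end at C10. The second partner is a terminal alkene, `[CH2:3]=[CH:4]CC#N` in the cyanomethyl member and `[CH2:3]=[CH:4]C(F)(F)F` in the trifluoromethyl member. C3 is the unsubstituted alkene carbon and C4 bears the varied group. In both members C6-C3 forms and C10-C4 forms, and the transition state is endo, with the acetyl carbonyl group s-cis to the reacting double bond beside it. The change sits on an atom that gains a bond: the trifluoromethyl carbon is attached to C4 itself, and in the cyanomethyl group a methylene carbon stands between C4 and the cyano group.

From these structures the forecaster reasoned that the ylide would react through its occupied orbital with the empty orbital of the alkene. Whatever lowered that empty orbital should speed the reaction. A trifluoromethyl group on C4 was expected to pull electron density strongly through the bonds and to lower that orbital substantially. The cyanomethyl group would act only inductively through a saturated carbon, and the forecaster judged its pull considerably weaker. The forecaster judged the two groups alike in size and expected the electronic effect to decide. The forecaster expected the trifluoromethyl member to have the lower barrier and guessed a figure for the gap between the two.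

The level is ωB97M-V/def2-TZVP//B3LYP-D3(BJ)/def2-SVP in the gas phase and the energies are given in electronic energy, unless something else is named; a barrier is counted from the separated molecules. Concerning the direction of the effect, the blind forecast that the trifluoromethyl member would have the lower barrier holds: the barrier in electronic energy above the separated molecules at ωB97M-V/def2-TZVP//B3LYP-D3(BJ)/def2-SVP in the gas phase for the trifluoromethyl member, 0.1 kcal/mol, is lower than that for the cyanomethyl member, 4.4 kcal/mol. The blind forecast of 2.5 kcal/mol for the gap by which the trifluoromethyl member would lie below the other, both barriers taken in electronic energy above the separated molecules at ωB97M-V/def2-TZVP//B3LYP-D3(BJ)/def2-SVP in the gas phase, came out 1.8 kcal/mol too small, which counts as a hit. In the calculation, the barrier in electronic energy above the separated molecules at ωB97M-V/def2-TZVP//B3LYP-D3(BJ)/def2-SVP in the gas phase of the cyanomethyl member lies 4.3 kcal/mol above that of the trifluoromethyl member. The calculation finds that the barrier in electronic energy above the separated molecules at B3LYP-D3(BJ)/def2-SVP in the gas phase for the cyanomethyl member, -0.1 kcal/mol, is higher than that for the trifluoromethyl member, -4.4 kcal/mol.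

What happens at each saddle point is the next question. Charges are IAO charges and bond orders are Wiberg bond orders in the IAO basis, at B3LYP-D3(BJ)/def2-SVP. The transition state is early in both members. The varied group stands on C4. Of the two forming bonds, C10-C4 is the one to look at now. C10-C4 at the transition state of the cyanomethyl member, 2.24 Å, is shorter than that bond at the transition state of the trifluoromethyl member, 2.32 Å. Next come the other forming bond and the two ends of the ylide. The two members are about the same in the C6-C3 distance, the charge on C6 and the charge on C10, all at the transition state.

Each member can then be read on its own. In the trifluoromethyl member, C10-C4 at the transition state of the trifluoromethyl member, 2.32 Å, is shorter than C6-C3, 2.41 Å, and C10-C4 and C6-C3 are about equally far along at the transition state of the trifluoromethyl member. In the cyanomethyl member, C6-C3 at the transition state of the cyanomethyl member, 2.43 Å, is longer than C10-C4, 2.24 Å.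

The two alkene carbons remain to be compared. At the carbon bearing the varied group, the charge on C4 at the transition state of the trifluoromethyl member, -0.24 e, is more negative than that at the transition state of the cyanomethyl member, -0.16 e. At the terminal carbon, the charge on C3 at the transition state of the trifluoromethyl member, -0.27 e, is more positive than that at the transition state of the cyanomethyl member, -0.30 e.

Each product, as drawn, holds a five-membered ring with the acetyl group and the varied group on it. For the whole step, the reaction energy in electronic energy between the separate, relaxed molecules of the two sides at ωB97M-V/def2-TZVP//B3LYP-D3(BJ)/def2-SVP in the gas phase for the cyanomethyl member, -57.1 kcal/mol, is higher than that for the trifluoromethyl member, -59.1 kcal/mol.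

Does the C10-C4 distance at the transition state go along with the barrier in this pair?

In this pair the lower barrier in electronic energy above the separated molecules at ωB97M-V/def2-TZVP//B3LYP-D3(BJ)/def2-SVP in the gas phase goes with the longer C10-C4 distance at the transition state.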